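`CC[C@@H:4]1[CH:2]=[CH:8][S:7]1>>CC/[CH:4]=[CH:2]/[CH:8]=[S:7]`

`Fc1ccc([C@H:4]2[CH:2]=[CH:8][S:7]2)cc1>>Fc1ccc(/[CH:4]=[CH:2]/[CH:8]=[S:7])cc1`

The two reactions drawn here belong to one class: read from left to right, each is a four-electron ring opening of a 2H-thiete.

Both the ethyl member and the 4-fluorophenyl member start from the same four-membered ring, made of one sulfur atom and three carbon atoms and holding one carbon-carbon double bond. Around this ring, S7 is bonded to C8, C8 is doubly bonded to C2, C2 is bonded to C4, and C4 is bonded back to S7. In both reactions S7-C4 breaks, and no new bond forms between atoms that were apart, so the ring opens to a chain. Along that chain, C2-C4 rises to a double bond, C8-C2 drops to a single bond, and S7-C8 rises to a double bond. The one group that is changed stands on C4, an atom that loses a bond in the reaction: an ethyl group in the ethyl member, and a benzene ring with fluorine para to C4 in the 4-fluorophenyl member. C4 also carries one hydrogen in each reactant. Each product is an open-chain unsaturated thioaldehyde, with S7, C8, C2 and C4 in a row, the changed group still on C4, and the C2-C4 double bond drawn trans.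

No structure is optimised anew for the other kind of energy: geometries and harmonic frequencies are those of B3LYP-D3(BJ)/def2-SVP; a gap is called only where it is larger than 1.0 kcal/mol; the numbers compared are barriers at B3LYP-D3(BJ)/def2-SVP in the gas phase; the two barriers have the same kind of zero: the reactant at its lowest located minimum; a zero-point-corrected energy holds the electronic energy and the zero-point energy of the harmonic vibrations.

The ethyl member comes to a barrier of 21.3 kcal/mol in electronic energy, the 4-fluorophenyl member to one of 14.0 kcal/mol; the 4-fluorophenyl member's is the lower by 7.3 kcal/mol.

In the zero-point-corrected energy the barrier is 19.8 kcal/mol for the ethyl member and 13.2 kcal/mol for the 4-fluorophenyl member: the two lie 6.6 kcal/mol apart, and the 4-fluorophenyl member has the lower barrier.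

From electronic energy to the zero-point-corrected energy the ethyl member's barrier moves by -1.5 kcal/mol and the 4-fluorophenyl member's by -0.8 kcal/mol; the gap, the 4-fluorophenyl member's barrier less the ethyl member's, goes from -7.3 kcal/mol to -6.6 kcal/mol: a move of 0.7 kcal/mol.

Taking the counted pairs of the class together, 114 pairs of 91 reactions, a single barrier moves by a median of 1.1 kcal/mol, the gap of a pair by a median of 0.1 kcal/mol, signs left aside; eight of ten gaps stay within 0.4 kcal/mol; 72 of the pairs have a gap that is called in electronic energy: in the zero-point-corrected energy the order is kept in 71 of these, turned round in none and too close to call in 1; the count takes in this pair too.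

If a further pair of this class is in question, the estimate of the gap in the zero-point-corrected energy is the gap in electronic energy, to within 0.4 kcal/mol in eight cases of ten; the barriers themselves move at least twice as far: 1.1 kcal/mol in the median against 0.1 kcal/mol; these numbers are on the change of the kind of energy alone, not on how true the harmonic treatment is.

For this pair the gap's move is 0.7 kcal/mol: beyond the 0.4 kcal/mol that covers eight cases of ten; and the order stands: the lower barrier is the 4-fluorophenyl member's in electronic energy and in the zero-point-corrected energy.

How often such an estimate holds was counted on some computed cases of the class; for further cases it may hold less often.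

With the geometries unchanged, a better level, ωB97M-V/def2-TZVP, gives electronic barriers of 27.0 kcal/mol for the ethyl member and 21.6 kcal/mol for the 4-fluorophenyl member.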